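Let us take this case as a forecaster met it, so ask yourself what was in view. The forecaster could see the two drawn structures, the bonds that change, and the method to be used; it could see no number from any calculation. The reactant is `C[CH2:4][C@@H:2](O)/[C:6](N)=[N:5]/O` and the product is `C[CH2:4][N:5](O)/[C:6](N)=[CH:2]/O`. Read the labels with me. In the reactant C4 is a methylene carbon of an ethyl group and is bonded to C2, the carbon that bears a hydroxyl group. C2 is bonded to C6, which bears an amino group and is doubly bonded to N5, and N5 bears a hydroxyl group. In the product C4 is bonded to N5. So C4-N5 forms and C2-C4 breaks. Between the two drawings C2-C6 rises to a double bond and C6-N5 drops to a single bond. How many atoms make up the reacting ring? Four: C2, C6, N5 and C4.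

What did the forecaster make of this? The forecaster reasoned that a saturated carbon would have to bind both termini at once with a single orbital. It expected long partial bonds at both ends, stretched to like distances. The forecaster thought that the substituents would do little to ease the shift, and it expected the polarisation to stay small. On the barrier it therefore expected a very demanding step. The forecaster judged that the trade of functional groups should come out near balance or somewhat costly, so it expected a central transition state.

Now to the calculation, geometry before energy. The saddle point shows C4-N5 at 2.20 Å and C2-C4 at 2.53 Å at the transition state. For what comes next you need a convention: charges are IAO charges and bond orders are Wiberg bond orders in the IAO basis, at B3LYP-D3(BJ)/def2-SVP on the data set's geometries. The calculation gives a C4-N5 bond order of 0.41 at the transition state and a C2-C4 bond order of 0.34. The two bonds of the framework show a C2-C6 bond order of 1.30 and a C6-N5 bond order of 1.39. On how far each has come: C4-N5 stands at 41% of its change in bond order, and C2-C4 stands at 66% of its change in bond order. On the pair: the two forming and breaking bonds have made 53% of their change in bond order on average.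

How high does the saddle point stand? A word on conventions comes before the energies: the level is B3LYP-D3/TZVP in the gas phase and the energies are given in electronic energy, unless something else is named; a barrier is counted from the reactant as the data set optimised it on its own. The RGD1 data set reports no path followed from this saddle point at a DFT level; it assigned the saddle point to this reaction with a trained classifier; the energies, at B3LYP-D3/TZVP, are the set's own, and the bond orders and charges are ours, at B3LYP-D3(BJ)/def2-SVP on the set's geometries. The calculation gives a barrier in electronic energy at B3LYP-D3/TZVP in the gas phase (above the reactant as the data set optimised it on its own) that comes to 90.1 kcal/mol. For the two sides it gives a reaction energy of 23.2 kcal/mol in electronic energy at B3LYP-D3/TZVP in the gas phase (between the molecules of the two sides, each as the data set optimised it on its own). For the way back it gives a reverse barrier in electronic energy at B3LYP-D3/TZVP in the gas phase (above the product as the data set optimised it on its own) that comes to 66.9 kcal/mol.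

Now the verdicts, item by item. On the forming bond: the blind forecast of 2.15 Å for C4-N5 at the transition state is 0.05 Å shorter than the calculated value and counts as a hit. On the breaking bond: the forecast of 2.15 Å for C2-C4 is 0.38 Å shorter than the calculated value. On the position of the saddle point: the blind forecast that the transition state would be central holds: the saddle point is central. On the barrier: the blind forecast of 57.0 kcal/mol for the barrier in electronic energy at B3LYP-D3/TZVP in the gas phase (above the reactant as the data set optimised it on its own) lies 33.1 kcal/mol under the calculated value.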